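In `[CH:7]#[N+:8][CH2-:6].N#C[C:1]1=[CH:9]CCC1>>N#C[C@:1]12CCC[C@H:9]1[CH2:6][N:8]=[CH:7]2` the bonds to be made are C7-C1 and C6-C9. The step drawn here, read from left to right, is a 1,3-dipolar cycloaddition of a nitrile ylide to an alkene. The nitrile ylide `[CH:7]#[N+:8][CH2-:6]` is a chain of three heavy atoms: C7 carries one hydrogen and a triple bond to N8, N8 bears the formal positive charge, and C6, a methylene end bonded to N8, bears the formal negative charge. The alkene `N#C[C:1]1=[CH:9]CCC1` holds its double bond C1-C9 inside a five-membered carbocycle; C1 carries the cyano group, and C9 carries one hydrogen. In the step, C1-C9 drops to a single bond. The carbon-nitrogen triple bond of the ylide appears as a double bond in the product `N#C[C@@:1]12[CH:7]=[N:8][CH2:6][C@@H:9]1CCC2`, which carries no formal charge. In that product a new five-membered ring, made of C1, C7, N8, C6 and C9, shares the edge C1-C9 with the carbocycle. C1 and C9 are drawn as stereocentres. No structure was relaxed in a solvent model: each such model acts on the gas-phase geometries as they are; every barrier is taken from the separated molecules; every barrier here is an electronic energy at B3LYP-D3(BJ)/def2-SVP. In the gas phase this step's barrier is 2.5 kcal/mol; in a conductor-like polarizable continuum model of toluene it is 2.9 kcal/mol; that makes a shift of +0.4 kcal/mol. Among the steps counted for the class, 166 in all, a median shift of +1.0 kcal/mol is found, and a span of +0.5 kcal/mol to +1.5 kcal/mol for eight of ten; this step, itself counted, lies below that span. If a further step of this class is in question, add 1.0 kcal/mol to the value in the gas phase, and the result estimates that step's barrier in the conductor-like model of toluene; the margin that goes with the estimate is 0.5 kcal/mol (so far does the span reach from its median); the margin is as wide as the shift scatters in the class and says nothing of a model's accuracy. With this step's own numbers the rule reads 2.5 kcal/mol plus 1.0 kcal/mol, or 3.5 kcal/mol, beside 2.9 kcal/mol computed in the conductor-like model of toluene, a distance of 0.6 kcal/mol, outside the margin; the barrier in the gas phase, left as it is, lies 0.4 kcal/mol from the value computed in the conductor-like model of toluene: nearer than the rule's estimate.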